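`Cl[C:6]([CH:7]=[CH2:2])=[CH2:4].c1cc(C[CH:1]=[O:8])co1`

The chlorine stands on C6, and C6 is the inner carbon of a four-carbon chain. C6 is joined by a double bond to the methylene end C4 and by a single bond to C7, and C7 is doubly bonded to the methylene end C2. The second molecule is an aldehyde: C1 bears O8 as its carbonyl oxygen, and a methylene group links C1 to a furan ring. The furan ring is separated from C1 by that methylene group. The reaction as drawn is `Cl[C:6]([CH:7]=[CH2:2])=[CH2:4].c1cc(C[CH:1]=[O:8])co1>>Cl[C:6]1=[CH:7][CH2:2][O:8][C@@H:1](Cc2ccoc2)[CH2:4]1`. The step drawn here, read from left to right, is a hetero-Diels-Alder reaction of a diene with a heterodienophile.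

The new bonds are C4-C1 and C2-O8, so the product holds a six-membered ring made of C1, C4, C6, C7, C2 and O8. In that ring C6-C7 rises to a double bond, while C4-C6 and C7-C2 drop to single bonds. C1-O8 also drops to a single bond.

How high a climb can be read from these structures, and how much energy might the step release? The forecaster judged the furylmethyl arm to be merely an alkyl chain. The forecaster reasoned that the aldehyde was unactivated. The barrier in the gas phase was expected to be high because of that. The forecaster reasoned that the loss of a strong carbonyl double bond had to be set against the gain of two single bonds and one ring. The reaction energy was expected to be clearly negative and short of an all-carbon case.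

For the energies that come next, unless something else is named, an energy here is an electronic energy at ωB97M-V/def2-TZVP on geometries from B3LYP-D3(BJ)/def2-SVP in the gas phase and a barrier is counted from the separated molecules. The endo transition state has a barrier that comes to 23.3 kcal/mol in electronic energy above the separated molecules at ωB97M-V/def2-TZVP//B3LYP-D3(BJ)/def2-SVP in the gas phase. The blind forecast of 26.0 kcal/mol for the barrier in electronic energy above the separated molecules at ωB97M-V/def2-TZVP//B3LYP-D3(BJ)/def2-SVP in the gas phase turned out 2.7 kcal/mol too high.

The two partners can also meet in a complex ahead of the reaction, and that minimum offers a second starting point. From there the saddle point comes out with a barrier that comes to 26.0 kcal/mol in electronic energy above the complex of the two partners at ωB97M-V/def2-TZVP//B3LYP-D3(BJ)/def2-SVP in the gas phase. Counted from the complex of the two partners the barrier in electronic energy at B3LYP-D3(BJ)/def2-SVP in the gas phase is 5.1 kcal/mol higher than counted from the separated molecules. The depth of the complex is no sharp number here: in a double-zeta basis close partners borrow each other's basis functions, and that lowers both the complex and the transition state by a few kcal/mol against the separated molecules.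

A further choice concerns the method that supplies the energy, and the saddle point itself stays the same throughout. Keeping the structures of the saddle point and of the minima on both sides as B3LYP-D3(BJ)/def2-SVP gave them, the barrier in electronic energy above the separated molecules in the gas phase is 16.9 kcal/mol at B3LYP-D3(BJ)/def2-SVP, 21.4 kcal/mol at B3LYP-D3(BJ)/def2-TZVP, 19.5 kcal/mol at M06-2X/6-31G(d), 18.4 kcal/mol at PBE0-D3(BJ)/def2-TZVP and 23.3 kcal/mol at ωB97M-V/def2-TZVP. Taking the geometry's own method as the reference, going from B3LYP-D3(BJ)/def2-SVP to B3LYP-D3(BJ)/def2-TZVP//B3LYP-D3(BJ)/def2-SVP, in electronic energy in the gas phase, raises the barrier, counted from the separated molecules, by 4.5 kcal/mol. In the same comparison, going from B3LYP-D3(BJ)/def2-SVP to M06-2X/6-31G(d)//B3LYP-D3(BJ)/def2-SVP, in electronic energy in the gas phase, raises the barrier, counted from the separated molecules, by 2.6 kcal/mol. The third shift is of the same kind: going from B3LYP-D3(BJ)/def2-SVP to PBE0-D3(BJ)/def2-TZVP//B3LYP-D3(BJ)/def2-SVP, in electronic energy in the gas phase, raises the barrier, counted from the separated molecules, by 1.5 kcal/mol.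

The path ends in the ring of the product. The step has a reaction energy of -25.4 kcal/mol in electronic energy between the minima at the two ends of the path at ωB97M-V/def2-TZVP//B3LYP-D3(BJ)/def2-SVP in the gas phase. The step also has a reaction energy of -22.8 kcal/mol in electronic energy between the minima at the two ends of the path at B3LYP-D3(BJ)/def2-SVP in the gas phase. The calculation adds a reaction energy of -29.0 kcal/mol in electronic energy between the separate, relaxed molecules of the two sides at ωB97M-V/def2-TZVP//B3LYP-D3(BJ)/def2-SVP in the gas phase. The blind forecast of -17.0 kcal/mol for the reaction energy in electronic energy between the separate, relaxed molecules of the two sides at ωB97M-V/def2-TZVP//B3LYP-D3(BJ)/def2-SVP in the gas phase turned out 12.0 kcal/mol too high.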